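The drawn reaction `CC[N:3]=[N+:5]=[N-:1].FC(F)(F)C[C:6]#[CH:7]>>CC[n:3]1[n:5][n:1][cH:7][c:6]1CC(F)(F)F` joins an azide to a terminal alkyne. The azide bears an ethyl group on N3, and N1 is its unsubstituted end. C7 is the alkyne carbon that carries hydrogen, and C6 carries a methylene that bears the trifluoromethyl group. The second member, `CC[N:3]=[N+:5]=[N-:1].c1cncc(C[C:6]#[CH:7])c1>>CC[n:3]1[n:5][n:1][cH:7][c:6]1Cc1cccnc1`, has a 3-pyridyl group on that methylene, and every other atom is the same. The varied group is attached to the methylene and the methylene to C6, and neither of them gains or loses a bond. Two bonds form: N3-C6 and N1-C7. The product is a triazole with a ring of five atoms.

The forecaster reasoned that the saturated methylene would leave the group only an inductive influence. It expected the trifluoromethyl group to pull electron density from the alkyne. It reasoned that an electron-poorer alkyne would lower the barrier, because the azide would act as the electron-rich partner. The 3-pyridyl group was expected to withdraw less through the methylene. The forecaster thought that the pyridyl ring could make a dispersion contact with the azide in the transition state. It expected the saturated spacer to damp the electronic difference. The forecaster judged that the inductive activation would outweigh the contact, and that the trifluoromethyl member would have the lower barrier.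

What follows is electronic energy at ωB97M-V/def2-TZVP on geometries from B3LYP-D3(BJ)/def2-SVP in the gas phase, with each barrier counted from the separated molecules, wherever nothing else is named. Now the barriers. The blind forecast that the trifluoromethyl member would have the lower barrier does not hold: the barrier in electronic energy above the separated molecules at ωB97M-V/def2-TZVP//B3LYP-D3(BJ)/def2-SVP in the gas phase for the trifluoromethyl member, 18.9 kcal/mol, is higher than that for the 3-pyridyl member, 16.6 kcal/mol. As for the size of the difference, the blind forecast of 1.2 kcal/mol for the gap by which the trifluoromethyl member would lie below the other, both barriers taken in electronic energy above the separated molecules at ωB97M-V/def2-TZVP//B3LYP-D3(BJ)/def2-SVP in the gas phase, came out 3.5 kcal/mol too large. Read from one member to the other, the barrier in electronic energy above the separated molecules at ωB97M-V/def2-TZVP//B3LYP-D3(BJ)/def2-SVP in the gas phase of the 3-pyridyl member lies 2.3 kcal/mol below that of the trifluoromethyl member.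

The transition states come next. Bond orders are Wiberg bond orders in the IAO basis and charges are IAO charges, at B3LYP-D3(BJ)/def2-SVP. The varied group stands nearest to C6, and the bond to ask about at this point is N3-C6. The trifluoromethyl member shows 2.20 Å for N3-C6 and 2.16 Å for N1-C7 at the transition state of the trifluoromethyl member, and the 3-pyridyl member shows 2.22 Å for N3-C6 and 2.12 Å for N1-C7 at the transition state of the 3-pyridyl member. The two members are about the same in the N3-C6 distance, the charge on N3, the charge on N1 and the charge on C7, all at the transition state. At the terminal carbon, N1-C7 at the transition state of the 3-pyridyl member, 2.12 Å, is shorter than that bond at the transition state of the trifluoromethyl member, 2.16 Å. The carbon that carries the methylene has -0.02 e on C6 at the transition state of the trifluoromethyl member, beside 0.00 e on C6 at the transition state of the 3-pyridyl member.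

How evenly do the two bonds form? N1-C7 and N3-C6 are about equally far along at the transition state of the trifluoromethyl member, and at the transition state of the 3-pyridyl member, N1-C7 and N3-C6 are about equally far along. The transition state is early in both members. The step ends at the triazole, and the reaction energy in electronic energy between the separate, relaxed molecules of the two sides at ωB97M-V/def2-TZVP//B3LYP-D3(BJ)/def2-SVP in the gas phase for the trifluoromethyl member, -76.1 kcal/mol, is higher than that for the 3-pyridyl member, -77.9 kcal/mol. The barrier in electronic energy above the separated molecules at B3LYP-D3(BJ)/def2-SVP in the gas phase for the trifluoromethyl member, 13.3 kcal/mol, is higher than that for the 3-pyridyl member, 10.2 kcal/mol.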